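`N#CC[C:6]#[N+:4][S-:8].C[C:2](c1ncco1)=[O:9]`

Two bonds have to be made, C6-C2 and S8-O9, in the step `N#CC[C:6]#[N+:4][S-:8].C[C:2](c1ncco1)=[O:9]>>C[C@@:2]1(c2ncco2)[C:6](CC#N)=[N:4][S:8][O:9]1`. The step drawn here, read from left to right, is a 1,3-dipolar cycloaddition of a nitrile sulfide to a carbonyl group. This way round is one of two ways in which these two partners could add; calculation alone does not settle which way such partners take in an experiment.

In `N#CC[C:6]#[N+:4][S-:8]` a chain of three atoms carries the reacting ends: C6 is triply bonded to N4, N4 bears a formal positive charge and is bonded to S8, and S8 bears a formal negative charge. C6 also holds a cyanomethyl group, whose cyano group is drawn alike on both sides of the equation. In `C[C:2](=[O:9])c1ncco1` the reacting atoms are the two of the carbonyl group: C2 is doubly bonded to O9, and C2 also holds a methyl group and a five-membered ring with one oxygen atom and one nitrogen atom. That ring, too, is drawn alike on both sides. The new bonds join the two ends of the nitrile sulfide, C6 and S8, to the two atoms of the carbonyl group: C6 to C2 and S8 to O9.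

The product `C[C@:2]1(c2ncco2)[O:9][S:8][N:4]=[C:6]1CC#N` holds a new five-membered ring. In it C2 and C6 are neighbours, as are N4 and S8, and the ring closes through O9 back to C2. For what comes next, bond orders are Wiberg bond orders in the IAO basis. As drawn in the product, C6-N4 is a double bond and C2-O9 drops to a single bond. The formal charges on N4 and S8 are gone, and C2 now carries four different groups.

The path can now be followed. Here the level is B3LYP-D3(BJ)/def2-SVP in the gas phase, energies are told in electronic energy and a barrier is measured from the complex of the two partners, save where something else is named. The pairs of atoms to look at are C6 with C2 and S8 with O9. 1% of the way along the stretch of the path in which the bonds change, the electronic energy at B3LYP-D3(BJ)/def2-SVP in the gas phase lies 9.7 kcal/mol above the complex of the two partners; C6-C2 measures 2.61 Å (bond order 0.05), S8-O9 measures 2.80 Å (0.05).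

Where does the transition state lie? 53% of the stretch of the path in which the bonds change lies before the transition state. And how far have the two forming bonds come there? The two forming bonds have made 42% of their change in bond order at the transition state, on average: by that measure (under 40% early, over 60% late) it is central; where it lies on the way, in per cent of the stretch, is another measure. The path has a single stage. How high does the transition state stand? The calculation gives a barrier that comes to 21.9 kcal/mol in electronic energy above the complex of the two partners at B3LYP-D3(BJ)/def2-SVP in the gas phase, next to a barrier that comes to 22.7 kcal/mol in electronic energy above the complex of the two partners at ωB97M-V/def2-TZVP//B3LYP-D3(BJ)/def2-SVP in the gas phase.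

Then the bonds to read are again C6-C2 and S8-O9. 74% of the way along the stretch of the path in which the bonds change, the electronic energy at B3LYP-D3(BJ)/def2-SVP in the gas phase lies 15.5 kcal/mol above the complex of the two partners; C6-C2 measures 1.71 Å (bond order 0.76), S8-O9 measures 2.20 Å (0.56). The point at 74% of that stretch is not the path's end: its energy stands 20.3 kcal/mol above the minimum at the product end of the path. The step has a reaction energy of -4.8 kcal/mol in electronic energy between the minima at the two ends of the path at B3LYP-D3(BJ)/def2-SVP in the gas phase. B3LYP-D3(BJ)/def2-SVP puts this step's reaction energy too high: on the same geometries ωB97M-V/def2-TZVP gives -19.3 kcal/mol.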